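`C[C:4]#[N+:7][N-:8]/[C:1](C)=[N:9]/c1ccc(F)cc1`

On the left of this step a methyl group sits on C4, a second methyl group sits on C1, and a para-fluorophenyl group sits on N9: `C[C:4]#[N+:7][N-:8]/[C:1](C)=[N:9]/c1ccc(F)cc1>>C[c:4]1[n:7][n:8][c:1](C)[n:9]1-c1ccc(F)cc1`. As drawn, from left to right, this step is a ring closure of an N-imidoyl nitrile imine to a 4H-1,2,4-triazole. The starting molecule, `C[C:4]#[N+:7][N-:8]/[C:1](C)=[N:9]/c1ccc(F)cc1`, is an open chain whose reacting part runs C4, N7, N8, C1, N9. C4 is joined to N7 by a triple bond, N7 carries a formal plus charge and N8 a formal minus charge. N8 is singly bonded to C1, and C1 is doubly bonded to N9, which makes up the imidoyl part. C4 and N9 are the two ends of this chain. The product, `C[c:4]1[n:7][n:8][c:1](C)[n:9]1-c1ccc(F)cc1`, is a neutral triazole, with a five-membered ring made of three nitrogen atoms and two carbon atoms. Both sides hold the same atoms, with one molecule on each side. C4-N9 is the new bond, and it closes the ring. No link between two atoms is gone on the product side. In the product as drawn, C4-N7 drops to a double bond, N8-C1 rises to a double bond and C1-N9 drops to a single bond. The formal charges on N7 and N8 are absent from the product as drawn. In this class one molecule becomes another; both reaction energies are taken between the reactant and the product, each at its lowest located minimum, the reactant side's energy being taken off the product side's; a single level serves throughout, B3LYP-D3(BJ)/def2-SVP in the gas phase, for geometries and harmonic frequencies too; each species counts as an ideal gas at 1 atm, 298.15 K. For this step the calculation gives a reaction energy of -51.6 kcal/mol in electronic energy and of -47.1 kcal/mol in free energy: its correction is +4.5 kcal/mol. Zero-point energy and thermal enthalpy give +1.2 kcal/mol of the correction, the entropy term +3.3 kcal/mol. Class aside, over 14,077 computed steps in which one molecule becomes another, none larger than 26 non-hydrogen atoms, around a median of 0.0 kcal/mol, four in five of the corrections lie from -1.7 kcal/mol to +2.8 kcal/mol; for any such step of a class not counted here the electronic reaction energy stands as the estimate; margin 2.8 kcal/mol. Set apart as this class, 33 counted steps show a median correction of +4.6 kcal/mol, with +4.1 kcal/mol to +6.1 kcal/mol for four in five; this step's own correction lies inside that range. For a further step of the class: add 4.6 kcal/mol to its electronic reaction energy to obtain the one in free energy; margin 1.5 kcal/mol, that range's farthest reach from its median; what the margin covers is the correction's spread, not the error of a reaction energy. Worked on this step, the rule by the count of molecules keeps -51.6 kcal/mol; computed: -47.1 kcal/mol; 4.5 kcal/mol apart, outside the count's margin of 2.8 kcal/mol. By the class's median, -51.6 kcal/mol plus 4.6 kcal/mol, the estimate for this step is -47.0 kcal/mol: a gap of 0.1 kcal/mol to the computed -47.1 kcal/mol, inside the class's margin of 1.5 kcal/mol; on this step the class's rule is the closer of the two. With the geometries unchanged, a better level, ωB97M-V/def2-TZVP, gives this step an electronic reaction energy of -58.9 kcal/mol.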